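How far along its path does the saddle point of this step lie, and does the step go with its class in that?

The carbene `[Cl:9][C:5][Cl:4]` carries two chlorine atoms, Cl9 and Cl4, on its reacting carbon C5, and these are the only groups on that atom. The alkyne `CC(C)(C1CCC1)[C:6]#[CH:2]` has its triple bond between C2 and C6, at the end of the chain. C2 is the terminal carbon and carries one hydrogen. C6 is the inner carbon and carries the substituent of the alkyne. That substituent begins with a carbon atom next to C6, and this carbon holds two methyl groups and a cyclobutyl group. It holds no hydrogen, so each of its four bonds goes to carbon. The two alkyne carbons thus differ as drawn: one bears a hydrogen, the other a carbon with three carbon groups of its own. The product `CC(C)(C1CCC1)[C:6]1=[CH:2][C@:5]1([Cl:9])[Cl:4]` holds a ring of three carbon atoms. The step drawn here, read from left to right, is an addition of a singlet carbene to an alkyne (a cyclopropene forms).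

Reading the two sides against each other gives the bond changes. Two bonds form, C5-C2 and C5-C6, and each of them starts from the carbene carbon. C5 therefore ends up joined to both alkyne carbons, and C2, C5 and C6 are the atoms of the new ring. C2-C6 is drawn as a triple bond on the left and as a double bond on the right, so it stands in the ring as its double bond. No bond breaks as drawn. C5 has two neighbours on the left and four on the right: Cl9 and Cl4 stay on it, and C2 and C6 join them. C2 keeps its hydrogen and C6 keeps its substituent. In the product, then, each ring atom has its own groups: C2 the hydrogen, C6 the carbon with the two methyl groups and the cyclobutyl group, C5 both chlorine atoms. The drawing gives the two ends of the path, and the path was followed from the saddle point down to both of them. How far have C5-C2 and C5-C6 come at that saddle point, and how does this stand among steps of the same class?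

How far a bond has come means the share that it has made of its change in Wiberg bond order between the path's two ends; energies are electronic, at B3LYP-D3(BJ)/def2-SVP, in the gas phase, counted from the complex of the two partners. This step's barrier is 3.3 kcal/mol and its reaction energy -68.4 kcal/mol. At the saddle point C5-C2 measures 2.55 Å (bond order 0.27) and C5-C6 measures 2.17 Å (bond order 0.27). At the saddle point the two forming bonds have come 25% of their way on the mean; its class, 141 steps computed alike, has a median of 26%, with eight of ten from 19% to 36%: this step lies inside that span. Cut in two at their median reaction energy, -64.2 kcal/mol, these steps part so: the more downhill half has its saddle points at a median of 25%, the other half at 31%: in this class the bonds have come less far at the saddle points of the more downhill steps; this step is of the more downhill half. Three classes computed alike, in the order of their median reaction energies, each with that median and with the median of how far the bonds have come at its saddle points: this step's class, 141 steps: -64.2 kcal/mol, 26%; a Diels-Alder reaction of a 2-pyrone with an alkene, 55 steps: -13.9 kcal/mol, 40%; a 1,3-silyl shift of an allylsilane, 151 steps: +4.1 kcal/mol, 51%. On a next step of this step's class allow for 10 points to either side of the class's median: eight of ten or more of its steps lie within that; less far the more downhill that next step is. At the more reliable ωB97M-V/def2-TZVP the median reaction energy for the Diels-Alder reaction of a 2-pyrone with an alkene would be about -21 kcal/mol in place of -13.9 kcal/mol.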